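`CC(=O)c1ccc([C@@H:1]([CH3:2])[O:4][CH:7]=[O:8])cc1>>CC(=O)c1ccc([CH:1]=[CH2:2])cc1.[O:4]=[CH:7][OH:8]`

`c1coc([C@@H:1]([CH3:2])[O:4][CH:7]=[O:8])c1>>c1coc([CH:1]=[CH2:2])c1.[O:4]=[CH:7][OH:8]`

The two reactions drawn here belong to one class: read from left to right, each is an ester pyrolysis (syn elimination of an acid from a carboxylic or carbonic ester).

The single change between the two structures is the group bonded directly to the reacting atom C1: the 4-acetylphenyl member carries a benzene ring with an acetyl group on the ring carbon opposite the one bound to C1, and the 2-furyl member carries a furan ring, joined to C1 through the ring carbon next to the ring oxygen. Each molecule is a formate ester. Besides that ring group, C1 holds one hydrogen, the methyl carbon C2 and the ester oxygen O4. O4 is joined to the formyl carbon C7, and C7 carries the carbonyl oxygen O8. H2 is one of the three hydrogens on C2.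

The bond changes are the same in both reactions. H2-O8 forms, H2-C2 breaks and C1-O4 breaks. At the transition state the reacting atoms form a ring of six atoms: H2, C2, C1, O4, C7 and O8. C2-C1 rises to a double bond, O4-C7 rises to a double bond, and C7-O8 drops to a single bond. One product is formic acid, with the former H2 on O8. The other is an alkene in which C1 and C2 form a vinyl group on the ring group.

No lower barrier is named where the two lie within 1.0 kcal/mol; for either member a barrier is the height above the reactant at its lowest located minimum; the barriers are given at B3LYP-D3(BJ)/def2-SVP, in the gas phase, all of them; each structure is optimised at B3LYP-D3(BJ)/def2-SVP, and the harmonic frequencies are computed on it at the same level; 298.15 K and 1 atm, ideal gas, are the conditions of the free energies.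

The 4-acetylphenyl member comes to a barrier of 43.8 kcal/mol in electronic energy, the 2-furyl member to one of 39.9 kcal/mol: the two lie 3.9 kcal/mol apart, and the 2-furyl member has the lower barrier.

In free energy one finds a barrier of 39.1 kcal/mol for the 4-acetylphenyl member and of 35.0 kcal/mol for the 2-furyl member; the 2-furyl member's is the lower by 4.1 kcal/mol.

From electronic energy to free energy the 4-acetylphenyl member's barrier moves by -4.7 kcal/mol and the 2-furyl member's by -4.9 kcal/mol: the gap (the 2-furyl member's barrier less the 4-acetylphenyl member's) goes from -3.9 kcal/mol to -4.1 kcal/mol and so moves by 0.2 kcal/mol.

Over 195 counted pairs, made of 216 reactions of this class, 4.7 kcal/mol is the median size of a barrier's move and 0.5 kcal/mol that of a gap's; eight of ten gaps move by 1.1 kcal/mol or less; of the 136 pairs whose gap is called in electronic energy, the order in free energy is the same in 125, the reverse in none and too close to call in 11; this pair is among those counted.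

For a further pair of this class, the gap in free energy is estimated as the gap in electronic energy, plus or minus 1.1 kcal/mol in eight cases of ten; a barrier by itself moves by 4.7 kcal/mol in the median, at least twice as far as a gap (0.5 kcal/mol); these numbers are on the change of the kind of energy alone, not on how true the harmonic treatment is.

The gap of this pair moves by 0.2 kcal/mol, which lies within the 1.1 kcal/mol that covers eight cases of ten; the 2-furyl member has the lower barrier in electronic energy and in free energy alike: the order holds.

How often such an estimate holds was counted on some computed cases of the class; for further cases it may hold less often.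

With the geometries unchanged, a better level, ωB97M-V/def2-TZVP, gives electronic barriers of 50.2 kcal/mol for the 4-acetylphenyl member and 47.2 kcal/mol for the 2-furyl member.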